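A: What the forecaster could see was this drawing, together with the level, the medium and the bonds that change: `CC(=O)N(C)[C:8]1=[C:2](C#N)[C@H:1]2O[C@@H:9]1[CH:6]=[CH:4]2>>CC(=O)N(C)[C:8]#[C:2]C#N.o1[cH:1][cH:4][cH:6][cH:9]1`.

B: And what stayed hidden from it?

A: Every number of the calculation. It had to work from connectivity alone.

B: Then read the drawing for me. What is joined to what?

A: C1 and C9 are linked through the bridging oxygen. C4 and C6 form the ring double bond on one side of the bicycle, and C8 and C2 form the double bond on the other. C8 bears the amide nitrogen, which carries a methyl and an acetyl group. C2 bears the cyano group. C1-C2 and C9-C8 break, and the furan and the alkyne leave as separate molecules.

B: Name the step.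

A: The step drawn here, read from left to right, is a retro-Diels-Alder loss of an alkyne from a 7-oxanorbornadiene to a furan.

B: What did the forecaster make of the height of the climb?

A: The forecaster reasoned that the oxygen bridge would weaken the bicycle. It argued that forming the furan would ease the step. It also thought that conjugation from the nitrogen lone pair through the triple bond to the cyano group would help.

B: What would stand against all that?

A: The forecaster argued that two carbon-carbon bonds would have to loosen before the furan paid anything back. It concluded that the barrier should come from the balance of those two sides.

B: Would the two bonds go evenly?

A: The forecaster reasoned that they would be unequal. It thought that C8 would be the electrophilic end of the fragment. A furan carbon should bond to C8 first in the forward direction. C9-C8 should therefore be retained longest and stand shorter at the transition state, while C1-C2 should be broken further.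

B: And the overall look of that transition state?

A: The forecaster concluded that it would sit roughly midway between reactant and products.

B: Now the calculation. Where do we start with the energies?

A: With the convention: unless something else is named, barriers are counted from the reactant at its lowest located minimum and given in electronic energy, in the gas phase, at ωB97M-V/def2-TZVP//B3LYP-D3(BJ)/def2-SVP. The step carries a 21.5 kcal/mol reaction energy in electronic energy between the separate, relaxed molecules of the two sides at ωB97M-V/def2-TZVP//B3LYP-D3(BJ)/def2-SVP in the gas phase.

B: And the climb?

A: The climb comes out as a barrier of 42.8 kcal/mol in electronic energy above the reactant at its lowest located minimum at ωB97M-V/def2-TZVP//B3LYP-D3(BJ)/def2-SVP in the gas phase. The blind forecast of 27.0 kcal/mol for the barrier in electronic energy above the reactant at its lowest located minimum at ωB97M-V/def2-TZVP//B3LYP-D3(BJ)/def2-SVP in the gas phase turned out 15.8 kcal/mol too low.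

B: Turn to geometry. Where do the two breaking bonds start?

A: They start at a C1-C2 distance of 1.56 Å at the reactant end of the path and a C9-C8 distance of 1.57 Å.

B: What does the saddle point have for the cyano-side bond?

A: The optimised structure has a C1-C2 distance of 2.15 Å at the transition state. The forecast of 2.35 Å for C1-C2 turned out 0.20 Å too long.

B: The amide-side bond?

A: There the saddle point shows a C9-C8 distance of 2.18 Å; the forecast of 2.05 Å for C9-C8 turned out 0.13 Å too short, which counts as a hit.

B: Can we look past lengths to the bonding?

A: Yes, and for that charges are IAO charges and bond orders are Wiberg bond orders in the IAO basis, at B3LYP-D3(BJ)/def2-SVP. In the part that becomes furan, the saddle point has a C1-C4 bond order of 1.30 at the transition state, a C6-C9 bond order of 1.30 and a C4-C6 bond order of 1.55. In the departing fragment the calculation has a C8-C2 bond order of 2.07.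

B: What about the charges on the two carbons of that fragment?

A: The drawn reactant carries 0.13 e on C8 at the reactant end of the path and -0.13 e on C2. The saddle point carries 0.05 e on C8 at the transition state and -0.18 e on C2.

B: Back to the two breaking bonds. How do they compare?

A: The bond order of C1-C2 at the transition state, 0.37, and that of C9-C8, 0.39, are about the same. C1-C2 stands at 61% of its change in bond order at the transition state, and C9-C8 stands at 59% of its change in bond order.

B: And as a pair?

A: On average the two breaking bonds stand at 60% of their change in bond order. The saddle point carries a synchronicity of 0.99 at the transition state, and at the transition state, C1-C2 and C9-C8 are about equally far along.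

B: What does the whole path look like?

A: Along the path the bonds change in one stage.

B: Where, then, does the saddle point stand?

A: The blind forecast that the transition state would be central holds: the saddle point is central.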